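Which groups sit on the reacting atoms, and which sit next to them? Read them off the step as drawn: `C[n:7]1[n:3][n:8][c:9](-c2ccccc2C2CC2)[n:6]1>>C[N-:7][N+:6]#[C:9]c1ccccc1C1CC1.[N:3]#[N:8]`. On N7 sits a methyl group. On C9 sits a phenyl ring, and the ring carbon next to the one bonded to C9 bears a cyclopropyl group, so you find that group one position away from the point of attachment. What about N3, N8 and N6? These three ring nitrogens carry no group at all; each is bonded only to its two neighbours in the ring.

The step drawn here, read from left to right, is a loss of dinitrogen from a 2,5-disubstituted tetrazole to a nitrile imine.

Now walk round the ring of the reactant with me. It has five atoms: start at N7, pass N3, N8, C9 and N6, and you are back at N7. The methyl-bearing nitrogen and the aryl-bearing carbon are thus separated on one side by N3 and N8, and on the other side by N6 alone.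

Which bonds have to go? Two ring bonds break: C9-N8 and N7-N3. Take those two out and you see the ring open in two places, and the pair N3 and N8 leaves as a molecule of its own, `N#N`. No new bond between two atoms forms anywhere in this step, and no hydrogen moves.

What stays behind? You are left with the open chain `C[N-:7][N+:6]#[C:9]c1ccccc1C1CC1`. Follow it from the left: the methyl group is still on N7, N7 is still joined to N6, N6 is still joined to C9, and C9 still carries the aryl group. In this chain N7 is drawn with a formal negative charge and N6 with a formal positive charge.

And the two remaining bonds on your list? C9-N6 is drawn as a triple bond in the open chain, and N3-N8 is drawn as the triple bond of dinitrogen. One molecule stands on the left and two stand on the right, and the phenyl ring and its cyclopropyl group appear in the open chain just as they are drawn in the tetrazole.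

Counted from the minimum at the reactant end of the path, the energies are electronic, at B3LYP-D3(BJ)/def2-SVP in the gas phase; how far a bond has come is measured by the share made of its change in Wiberg bond order from end to end of the path. 42.3 kcal/mol is the barrier, +22.0 kcal/mol the reaction energy. At the saddle point C9-N8 measures 1.83 Å (bond order 0.51) and N7-N3 measures 2.09 Å (bond order 0.36). At the saddle point the two breaking bonds have come 67% of their way on the mean; its class, 74 steps computed alike, has a median of 68%, with eight of ten from 67% to 71%: this step lies at the lower edge of that span, within a point of its end. Up to a reaction energy of +20.4 kcal/mol, their median, these steps make up the less uphill half, with saddle points at a median of 68%; the other half at 69%: within a point of each other: in this class the two halves do not part; this step is of the more uphill half. Its class beside two others computed alike, in the order of their median reaction energies; each gives that median and the median of how far the bonds have come at the saddle points: an intramolecular Diels-Alder reaction, 166 steps: -36.3 kcal/mol, 35%; a transfer of two hydrogens from an amine borane to a carbonyl group, 97 steps: -15.3 kcal/mol, 38%; this step's class, 74 steps: +20.4 kcal/mol, 68%. On a next step of this step's class allow for 3 points to either side of the class's median: eight of ten or more of its steps lie within that.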